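`COC(=O)[c:6]1[n:9][n:7][n:1](-c2ccc(C(C)=O)cc2)[n:2]1`

Bonds to sort out, made and broken: C6-N9, N1-N7, C6-N2 and N7-N9, all in this reaction: `COC(=O)[c:6]1[n:9][n:7][n:1](-c2ccc(C(C)=O)cc2)[n:2]1>>COC(=O)[C:6]#[N+:2][N-:1]c1ccc(C(C)=O)cc1.[N:9]#[N:7]`. As drawn, from left to right, this step is a loss of dinitrogen from a 2,5-disubstituted tetrazole to a nitrile imine.

The reactant `COC(=O)[c:6]1[n:9][n:7][n:1](-c2ccc(C(C)=O)cc2)[n:2]1` is one molecule built on a five-membered ring of four nitrogens and one carbon. Going round the ring: C6, N9, N7, N1, N2, and back to C6. C6 is the one ring carbon, and it carries a methyl ester through the ester's carbonyl carbon. N1 carries a phenyl ring, and that phenyl ring has an acetyl group para to N1. N9, N7 and N2 carry nothing beyond their ring neighbours. The two substituents therefore stand on C6 and N1, with N2 the ring atom between them.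

Two bonds break, both in the ring: C6-N9 and N1-N7. No new pair of atoms gets joined, as C6-N2 and N7-N9 are already ring bonds in the reactant. Those two cuts take the adjacent pair N7 and N9 out of the ring, and that pair leaves as dinitrogen `[N:9]#[N:7]`, with N7-N9 drawn as a triple bond. The three remaining ring atoms make up an open chain in the nitrile imine `COC(=O)[C:6]#[N+:2][N-:1]c1ccc(C(C)=O)cc1`. There C6-N2 is drawn as a triple bond, N2 bears a formal positive charge and N1 bears a formal negative charge. C6 still holds the ester and N1 still holds the acetylphenyl group. The ester group and the acetyl group keep all their own bonds as drawn.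

B3LYP-D3(BJ)/def2-SVP, gas phase, for energies, geometries and harmonic frequencies alike; in this class one molecule passes through the saddle point, and both barriers count from the reactant at its lowest located minimum. Vibrations keep half a quantum each even at absolute zero: the zero-point energy; its change on the way to the saddle point goes into the barrier. A correction of -3.8 kcal/mol leads from 34.4 kcal/mol in electronic energy to 30.6 kcal/mol with zero-point energy. 197 reactions counted for the class: a median correction of -3.7 kcal/mol, four in five between -3.9 kcal/mol and -3.6 kcal/mol. A margin of 0.2 kcal/mol around the electronic barrier less 3.7 kcal/mol took in at least four in five of these reactions: keep it for a further reaction. Here: 34.4 kcal/mol less 3.7 kcal/mol leaves 30.7 kcal/mol, against 30.6 kcal/mol computed: 0.1 kcal/mol apart, inside the margin.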